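Bonds to make and break, read off `FC(F)C[CH:9]=[O+:2][BH3-:3]>>FC(F)C[CH2:9][O:2][BH2:3]`: H3-C9 is made, B3-H3 is broken. As drawn, from left to right, this step is a hydride shift from boron to carbon in the Lewis adduct of a borane and a carbonyl compound. The reactant is one molecule with a three-carbon chain. C9, the chain end, is double-bonded to O2 and carries one hydrogen and a methylene group, and that methylene is bonded to a carbon with two fluorines and one hydrogen. O2 bears a formal positive charge and is bonded to B3. B3 bears a formal negative charge and holds three hydrogens, H3 among them. In the product, C9-O2 drops to a single bond, and C9 holds two hydrogens, the former H3 being one of them, plus the methylene group. The formal charges on O2 and B3 are gone. B3 ends up with three bonds: two to hydrogen and one to O2. Nothing was optimised in a solvent model: the gas-phase geometries are kept, and the energy in such a model is computed on them as they are; the barriers told here are electronic energies, all at B3LYP-D3(BJ)/def2-SVP; barriers are heights above the reactant at its lowest located minimum. From the gas phase to a conductor-like polarizable continuum model of toluene this step's barrier goes from 14.6 kcal/mol to 16.9 kcal/mol: the change of medium shifts the barrier by +2.3 kcal/mol. In the class as counted, 257 steps, eight of ten shifts lie from +1.1 kcal/mol to +1.9 kcal/mol, around a median of +1.5 kcal/mol; this step is one of the counted; it lies above that span. Should a further step of the class come up, the estimate of the barrier in the conductor-like model of toluene is the value in the gas phase plus 1.5 kcal/mol; that estimate has a margin of 0.4 kcal/mol, the span's greatest distance from the median; what the margin covers is the shift's spread among the counted steps, not a model's error. Carried out on this step, the rule gives 14.6 kcal/mol plus 1.5 kcal/mol, that is 16.1 kcal/mol; in the conductor-like model of toluene the calculation finds 16.9 kcal/mol, so that 0.8 kcal/mol lies between the two, outside the margin; the barrier in the gas phase, left as it is, lies 2.3 kcal/mol from the value computed in the conductor-like model of toluene.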